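The bonds to be made in `[N-:6]=[N+:8]=[O:2].Fc1ccccc1[C:5]#[CH:1]>>Fc1ccccc1-[c:5]1[o:2][n:8][n:6][cH:1]1` are O2-C5 and N6-C1. Which bonds have to be broken? The drawing shows none that disappears: O2 stays bonded to N8, N8 stays bonded to N6, and C5 stays bonded to C1. What alters is how these links are drawn. In `[N-:6]=[N+:8]=[O:2]`, O2-N8 and N8-N6 are double bonds; in `[CH:1]#[C:5]c1ccccc1F`, C5-C1 is a triple bond; in `Fc1ccccc1-c1cnno1`, these links belong to a five-membered ring.

Which end of each molecule meets which? C5 carries the fluorophenyl group and C1 carries the hydrogen. O2 is the oxygen end of `[N-:6]=[N+:8]=[O:2]` and binds C5, while N6 is the terminal nitrogen and binds C1.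

What kind of step is this? As drawn, from left to right, this step is a 1,3-dipolar cycloaddition of nitrous oxide to an alkyne. At the saddle point the reacting atoms form a ring of five atoms.

At which level were the structures found? The saddle point and the minima on both sides were optimised at B3LYP-D3(BJ)/def2-SVP in the gas phase, and each further level is a single point on those structures. Energies are given in electronic energy at B3LYP-D3(BJ)/def2-SVP in the gas phase and a barrier is counted from the separated molecules, unless something else is named. Two questions stay open: what does each further level do to the barrier, and how high is the barrier at each one?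

Take the shifts in turn, and begin with a new functional and a new basis set at once. What does PBE0-D3(BJ)/def2-TZVP do to the barrier? In electronic energy in the gas phase, the change from B3LYP-D3(BJ)/def2-SVP to PBE0-D3(BJ)/def2-TZVP//B3LYP-D3(BJ)/def2-SVP raises the barrier, counted from the separated molecules, by 2.6 kcal/mol.

The next level, ωB97X-D/def2-SVP, keeps the basis set of the geometry's level and replaces the functional. In electronic energy in the gas phase, the change from B3LYP-D3(BJ)/def2-SVP to ωB97X-D/def2-SVP//B3LYP-D3(BJ)/def2-SVP raises the barrier, counted from the separated molecules, by 4.9 kcal/mol.

The level ωB97X-D/def2-TZVP keeps that functional and replaces the basis set. In electronic energy in the gas phase, the change from B3LYP-D3(BJ)/def2-SVP to ωB97X-D/def2-TZVP//B3LYP-D3(BJ)/def2-SVP raises the barrier, counted from the separated molecules, by 8.2 kcal/mol.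

How high, then, does the saddle point stand? Across the series, one set of structures, the saddle point and the minima on both sides as optimised at B3LYP-D3(BJ)/def2-SVP, gives a barrier in electronic energy above the separated molecules in the gas phase of 23.3 kcal/mol at B3LYP-D3(BJ)/def2-SVP, 25.9 kcal/mol at PBE0-D3(BJ)/def2-TZVP, 28.2 kcal/mol at ωB97X-D/def2-SVP and 31.5 kcal/mol at ωB97X-D/def2-TZVP.

What of the reaction energy between the reactants and `Fc1ccccc1-c1cnno1`? The calculation gives a -47.1 kcal/mol reaction energy between the separate, relaxed molecules of the two sides, in electronic energy at B3LYP-D3(BJ)/def2-SVP in the gas phase. Next in the same order comes a -48.9 kcal/mol reaction energy between the separate, relaxed molecules of the two sides, in electronic energy at PBE0-D3(BJ)/def2-TZVP//B3LYP-D3(BJ)/def2-SVP in the gas phase. Then comes a -50.0 kcal/mol reaction energy between the separate, relaxed molecules of the two sides, in electronic energy at ωB97X-D/def2-SVP//B3LYP-D3(BJ)/def2-SVP in the gas phase. The series closes with a -44.0 kcal/mol reaction energy between the separate, relaxed molecules of the two sides, in electronic energy at ωB97X-D/def2-TZVP//B3LYP-D3(BJ)/def2-SVP in the gas phase.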